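`C=CC[N+:2](=[CH2:4])[O-:8].CN(C)/[CH:3]=[CH:6]/C#N`

A dimethylamino group sits on C3 and a cyano group on C6, the two carbons of the double bond in `CN(C)/C=C/C#N`. In `C=CC[N+:2](=[CH2:4])[O-:8]`, an allyl group sits on N2, which bears a formal positive charge and is bonded to the methylene carbon C4 and to O8, which bears a formal negative charge. The whole step is drawn as `C=CC[N+:2](=[CH2:4])[O-:8].CN(C)/[CH:3]=[CH:6]/C#N>>C=CC[N:2]1[CH2:4][C@H:3](N(C)C)[C@@H:6](C#N)[O:8]1`. C4-C3 and O8-C6 are the new bonds, while C4-N2 and C3-C6 each drop to a single bond. The product holds a five-membered ring. The step drawn here, read from left to right, is a 1,3-dipolar cycloaddition of a nitrone to an alkene.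

The forecaster reasoned that the dimethylamino group would push electron density toward C6. It mistook C3 for the alkene's nucleophilic carbon, which is in fact C6, and so expected C3 to attack C4 as a nucleophile and O8 to close onto C6 as the nucleophilic end of the dipole. The forecaster expected this supposed match of polarities, really a mismatch, to bring the barrier below that of a nitrone adding to a plain alkene. The forecaster reasoned that two pi bonds would give way to two sigma bonds, and that this would make the step clearly downhill. It expected the lost conjugation of the alkene to moderate that value.

For the numbers, what follows is electronic energy at ωB97M-V/def2-TZVP on geometries from B3LYP-D3(BJ)/def2-SVP in the gas phase, with each barrier counted from the separated molecules, wherever nothing else is named. The saddle point stands at a 20.9 kcal/mol barrier above the separated molecules, in electronic energy at ωB97M-V/def2-TZVP//B3LYP-D3(BJ)/def2-SVP in the gas phase. The blind forecast of 13.0 kcal/mol for the barrier in electronic energy above the separated molecules at ωB97M-V/def2-TZVP//B3LYP-D3(BJ)/def2-SVP in the gas phase was 7.9 kcal/mol too low.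

With the zero-point term comes a 22.1 kcal/mol barrier above the separated molecules, in electronic energy with zero-point energy at ωB97M-V/def2-TZVP//B3LYP-D3(BJ)/def2-SVP in the gas phase. The enthalpy of activation is the difference in enthalpy between the saddle point and the separated molecules, with thermal motion included. The next entry is a 21.4 kcal/mol barrier above the separated molecules, in enthalpy at ωB97M-V/def2-TZVP//B3LYP-D3(BJ)/def2-SVP in the gas phase. Free energy brings a 35.4 kcal/mol barrier above the separated molecules, in free energy (harmonic, 1 atm) at ωB97M-V/def2-TZVP//B3LYP-D3(BJ)/def2-SVP in the gas phase. A second treatment of the low modes gives a 36.2 kcal/mol barrier above the separated molecules, in free energy (low modes after Grimme, 1 atm) at ωB97M-V/def2-TZVP//B3LYP-D3(BJ)/def2-SVP in the gas phase. A change of standard state then gives a 33.6 kcal/mol barrier above the separated molecules, in free energy (harmonic, 1 M) at ωB97M-V/def2-TZVP//B3LYP-D3(BJ)/def2-SVP in the gas phase. The same change, applied to the second treatment, gives a 34.3 kcal/mol barrier above the separated molecules, in free energy (low modes after Grimme, 1 M) at ωB97M-V/def2-TZVP//B3LYP-D3(BJ)/def2-SVP in the gas phase.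

The next question is what other functionals give on unchanged geometries. On the geometries optimised at B3LYP-D3(BJ)/def2-SVP, the saddle point's and those of the minima on both sides, the barrier in electronic energy above the separated molecules in the gas phase comes to 16.5 kcal/mol at B3LYP-D3(BJ)/def2-SVP, 14.7 kcal/mol at PBE0-D3(BJ)/def2-SVP, 20.8 kcal/mol at ωB97X-D/6-311+G(d,p) and 20.9 kcal/mol at ωB97M-V/def2-TZVP. For the first of these comparisons, in electronic energy in the gas phase, the change from B3LYP-D3(BJ)/def2-SVP to PBE0-D3(BJ)/def2-SVP//B3LYP-D3(BJ)/def2-SVP lowers the barrier, counted from the separated molecules, by 1.8 kcal/mol. For the second, in electronic energy in the gas phase, the change from B3LYP-D3(BJ)/def2-SVP to ωB97X-D/6-311+G(d,p)//B3LYP-D3(BJ)/def2-SVP raises the barrier, counted from the separated molecules, by 4.3 kcal/mol.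

Acetonitrile enters through two continuum models. At B3LYP-D3(BJ)/def2-SVP, in electronic energy, a conductor-like polarizable continuum model of acetonitrile in place of the gas phase raises the barrier, counted from the separated molecules, by 6.6 kcal/mol. Also, at B3LYP-D3(BJ)/def2-SVP, in electronic energy, the SMD (solvation model based on density) continuum model of acetonitrile in place of the gas phase raises the barrier, counted from the separated molecules, by 6.0 kcal/mol. Toluene enters through the same two models. At B3LYP-D3(BJ)/def2-SVP, in electronic energy, a conductor-like polarizable continuum model of toluene in place of the gas phase raises the barrier, counted from the separated molecules, by 3.4 kcal/mol. Also, at B3LYP-D3(BJ)/def2-SVP, in electronic energy, the SMD (solvation model based on density) continuum model of toluene in place of the gas phase raises the barrier, counted from the separated molecules, by 3.7 kcal/mol.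

The path ends in the product. Its two ends show a reaction energy of -11.3 kcal/mol between the minima at the two ends of the path, in electronic energy at ωB97M-V/def2-TZVP//B3LYP-D3(BJ)/def2-SVP in the gas phase. The same minima show a reaction energy of -1.1 kcal/mol between the minima at the two ends of the path, in electronic energy at B3LYP-D3(BJ)/def2-SVP in the gas phase. The step also has a reaction energy of -20.7 kcal/mol between the separate, relaxed molecules of the two sides, in electronic energy at ωB97M-V/def2-TZVP//B3LYP-D3(BJ)/def2-SVP in the gas phase. The blind forecast of -24.0 kcal/mol for the reaction energy in electronic energy between the separate, relaxed molecules of the two sides at ωB97M-V/def2-TZVP//B3LYP-D3(BJ)/def2-SVP in the gas phase was 3.3 kcal/mol too low.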